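`CC[C@@H]1[C@@H]([N+](=O)[O-])[C@:8]2(C)[N:1]=[N:2][C@H:6]1[N:7]=[N:4]2>>CC[C@@H]1[C@@H]([N+](=O)[O-])[C:8](C)=[N:1][N:2]=[CH:6]1.[N:7]#[N:4]`

`C[C@:8]12[C@@H]([N+](=O)[O-])[C@H](C(F)(F)F)[C@H:6]([N:2]=[N:1]1)[N:7]=[N:4]2>>C[C:8]1=[N:1][N:2]=[CH:6][C@@H](C(F)(F)F)[C@@H]1[N+](=O)[O-].[N:7]#[N:4]`

Taken from left to right as drawn, each of the two reactions is a retro-Diels-Alder loss of dinitrogen from the bridged adduct of an azine and an alkene or allene.

Same in both members: the methyl group on C8 and the nitro group on the ring carbon bonded to C8. The left-hand side of the ethyl member and of the trifluoromethyl member is one bridged molecule. Its bridgeheads are C8 and C6, and three bridges join them: N1 doubly bonded to N2, N7 doubly bonded to N4, and a two-carbon bridge. The right-hand side of each member holds two molecules: dinitrogen and a six-membered ring of four carbons and two nitrogens. N7 and N4 are the atoms of the dinitrogen; C8, N1, N2 and C6 belong to the ring.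

Two bonds are gone on the right-hand side: C8-N4 breaks, and N7-C6 breaks. N2-N1 drops to a single bond. C8-N1 rises to a double bond, C6-N2 rises to a double bond, and N4-N7 rises to a triple bond.

The one changed group: an ethyl group in the ethyl member, a trifluoromethyl group in the trifluoromethyl member. On the left-hand side it stands on the bridge carbon bonded to C6. On the right-hand side it stands on that same carbon, now a ring carbon bonded to C6, with C6 doubly bonded to N2. None of the bonds that change ends on this carbon, and the nitro-bearing carbon lies between it and C8.

Neither kind of energy has structures of its own: structures and harmonic frequencies are those of B3LYP-D3(BJ)/def2-SVP; a reaction energy is, for both members, the difference between the separate, relaxed molecules of the two sides, left-hand side subtracted from right-hand side; lower means further towards the negative; at 1.0 kcal/mol or less apart, two reaction energies are too close to call; what is compared throughout is the reaction energy at B3LYP-D3(BJ)/def2-SVP in the gas phase; a molecule's zero-point-corrected energy takes in, beside the electronic energy, the energy that its harmonic vibrations keep at absolute zero. In electronic energy, -33.3 kcal/mol is computed as the reaction energy of the ethyl member, -34.6 kcal/mol as that of the trifluoromethyl member; the trifluoromethyl member's reaction energy is the lower of the two, by 1.3 kcal/mol. The ethyl member's reaction energy in the zero-point-corrected energy amounts to -37.2 kcal/mol, the trifluoromethyl member's to -38.3 kcal/mol; the trifluoromethyl member's reaction energy is the lower of the two, by 1.1 kcal/mol. The trifluoromethyl member's reaction energy less the ethyl member's equals the energy of an exchange on paper, in which the trifluoromethyl member's reaction runs forwards and the ethyl member's backwards. From electronic energy to the zero-point-corrected energy, -3.9 kcal/mol is the shift of the ethyl member's reaction energy and -3.7 kcal/mol that of the trifluoromethyl member's; the difference was -1.3 kcal/mol and becomes -1.1 kcal/mol: a change of 0.2 kcal/mol. The count for this class covers 416 pairs built from 385 reactions: one reaction energy shifts by 4.1 kcal/mol and a pair's difference by 0.1 kcal/mol (median sizes); in eight pairs out of ten the difference changes by 0.2 kcal/mol at most; 191 pairs can be ranked in electronic energy, and in the zero-point-corrected energy the ranking is unchanged in 183, reversed in none and lost, as too close, in 8; the pairs counted for the class include this pair. If a further pair from the class is to be judged, the difference in the zero-point-corrected energy can be put equal to the one in electronic energy, a rule that is off by 0.2 kcal/mol or less eight times out of ten; the ranking is kept in 183 of 191 ranked pairs; one reaction energy alone shifts by 4.1 kcal/mol in the median, at least double the 0.1 kcal/mol of a difference; whether the harmonic treatment is right in itself, these counts do not say. This pair: a change of 0.2 kcal/mol in the difference, within the 0.2 kcal/mol that covers eight pairs in ten; in electronic energy as in the zero-point-corrected energy, the lower reaction energy belongs to the trifluoromethyl member.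

How often such an estimate holds was counted on some computed cases of the class; for further cases it may hold less often.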